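`CC(C)(c1ccoc1)[C:4]#[CH:7].C[S:6][OH:1]`

A quaternary carbon bearing two methyl groups and a furan ring, attached at the ring's beta position, sits on the alkyne carbon C4, and a hydrogen sits on the terminal alkyne carbon C7, in `CC(C)(c1ccoc1)[C:4]#[CH:7].C[S:6][OH:1]>>CC(C)(c1ccoc1)/[CH:4]=[CH:7]/[S@@:6](C)=[O:1]`. The step drawn here, read from left to right, is a syn addition of a sulfenic acid to an alkyne over five centres, giving the vinyl sulfoxide. The left side holds two molecules: the terminal alkyne `[CH:7]#[C:4]C(C)(C)c1ccoc1` and methanesulfenic acid, `C[S:6][OH:1]`, with its hydrogen H1 on O1 and O1 on S6. The right side holds one molecule, the vinyl sulfoxide `C[S@@:6](=[O:1])/[CH:7]=[CH:4]/C(C)(C)c1ccoc1`. Two bonds are new on the product side: C7-S6 joins the sulfur of the acid to the terminal alkyne carbon, and C4-H1 places the former hydroxyl hydrogen on the internal alkyne carbon. One bond is gone, O1-H1. C4-C7, drawn triple on the left, is drawn double on the right. The sulfur-oxygen bond, drawn single in the acid, is drawn double in the sulfoxide. The new alkene is drawn trans, with S6 on C7 and the quaternary carbon on C4 on opposite sides of the double bond, which places H1 and S6 on the same side. S6 is drawn with a defined configuration in the product, a stereocentre that the acid lacks. Each reaction energy is the difference between the separate, relaxed molecules of the two sides: what the product side has, less what the reactant side has; the geometries, the harmonic frequencies and the energies all come from one level, B3LYP-D3(BJ)/def2-SVP in the gas phase; the class is one in which two molecules become one; 298.15 K, every species an ideal gas at 1 atm. The electronic reaction energy of this step, -27.4 kcal/mol, becomes -12.0 kcal/mol in free energy: the correction amounts to +15.4 kcal/mol. +13.3 kcal/mol is the entropy term by itself: two freely moving molecules have become one, which trades translation and rotation for vibration; the remaining +2.1 kcal/mol of the correction comes from zero-point energy and thermal enthalpy. Leaving the class aside and counting all 22,021 computed steps in which two molecules become one, none larger than 28 non-hydrogen atoms, the median of the corrections is +18.1 kcal/mol and four in five fall between +16.1 kcal/mol and +19.7 kcal/mol; so a step of no known class is estimated by its electronic reaction energy plus 18.1 kcal/mol, with 2.0 kcal/mol as the margin. The margin is too narrow for some kinds of joining, though, whose correction is only about 15 kcal/mol. In this class by itself 289 steps are counted: a median correction of +15.2 kcal/mol, with four in five from +14.0 kcal/mol to +16.5 kcal/mol; this step's own correction lies inside that range. On a further step of the class the estimate of the reaction energy in free energy is its electronic reaction energy plus 15.2 kcal/mol, give or take 1.3 kcal/mol, that range's farthest reach from its median; both margins are on the correction between the two kinds of energy, neither on the level's own error. Worked on this step, the rule by the count of molecules gives -9.3 kcal/mol; computed: -12.0 kcal/mol; 2.7 kcal/mol apart, outside the count's margin of 2.0 kcal/mol. The class's rule on this step: -27.4 kcal/mol plus 15.2 kcal/mol gives -12.2 kcal/mol, 0.2 kcal/mol from the computed -12.0 kcal/mol, inside the class's margin of 1.3 kcal/mol; here the class's rule comes nearer.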